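`Brc1ccc([S@:7]([S:6][CH3:5])=[O:4])cc1`

The sulfinyl sulfur S7 of `[CH3:5][S:6][S@:7](=[O:4])c1ccc(Br)cc1` bears three groups as drawn: a para-bromophenyl group, the oxygen O4 and the sulfur S6; it is a stereocentre with a defined configuration. S6 has one further partner, the methyl carbon C5, and H5 is one of the three hydrogens on that carbon. The reaction as drawn is `Brc1ccc([S@:7]([S:6][CH3:5])=[O:4])cc1>>[CH2:5]=[S:6].Brc1ccc([S:7][OH:4])cc1`. The step drawn here, read from left to right, is a syn elimination of a thiosulfinate over five centres, giving a thiocarbonyl compound and a sulfenic acid. H5 passes from C5 to O4: the H5-C5 bond breaks and the H5-O4 bond forms. The S6-S7 bond breaks in the same step, which parts the molecule into two fragments. The C5-S6 bond rises to a double bond, and in `[CH2:5]=[S:6]` C5 is a methylene end bound to a terminal sulfur. In `[OH:4][S:7]c1ccc(Br)cc1`, S7 carries the para-bromophenyl group and O4, and the drawing gives it no configuration. O4 is a hydroxyl oxygen there, joined to S7 by a single bond where the reactant has a double bond. The geometries are those optimised in the gas phase, and a solvent model enters by single-point energies on them; every barrier here is an electronic energy at B3LYP-D3(BJ)/def2-SVP; a barrier is counted from the reactant at its lowest located minimum. This step's barrier stands at 19.1 kcal/mol in a conductor-like polarizable continuum model of acetonitrile and at 18.6 kcal/mol in the SMD (solvation model based on density) continuum model of acetonitrile, a shift of -0.5 kcal/mol with the change of model. With 89 steps of this class counted, the shift of the barrier has -0.5 kcal/mol as its median and -0.7 kcal/mol to -0.3 kcal/mol as the span of eight in ten; this step is one of the counted; it lies within that span. Turning to a further step of this class, to get the barrier in the SMD model of acetonitrile, take 0.5 kcal/mol off the one in the conductor-like model of acetonitrile, the margin being 0.2 kcal/mol (so far does the span reach from its median); the margin speaks of the shift alone and leaves open whether either model is right. Put to this step, the rule gives 19.1 kcal/mol less 0.5 kcal/mol, or 18.6 kcal/mol: to the tenth the barrier computed in the SMD model of acetonitrile; with nothing taken off the gap would be 0.5 kcal/mol. The def2-SVP basis is too small for the bonds of oxidised sulfur. On the same geometries the more reliable ωB97M-V/def2-TZVP puts this step's gas-phase barrier 11.6 kcal/mol higher than B3LYP-D3(BJ)/def2-SVP does.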